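Start with the ring of five reacting atoms at the saddle point of this step, and keep the whole reaction in view: `COC(=O)[C:1](C#N)=[N+:8]=[N-:7].C[C:9]#[C:5]C=O>>COC(=O)[C@:1]1(C#N)[N:8]=[N:7][C:5](C=O)=[C:9]1C`. Which atoms make up that ring? Three of them come from the diazo compound on the left: C1, N8 and N7, a chain with N8 in the middle and N7 at the open end. C1 carries the ester group and the cyano group, and it has no hydrogen. As drawn, N8 bears a formal plus charge and N7 a formal minus charge. The other two atoms, C9 and C5, are the carbons of the triple bond in the second partner. C9 carries the methyl group and C5 carries the formyl group.

What has to happen to get from these partners to the product on the right? Look at the ends of the chain. C1 must find C9, and N7 must find C5: C1-C9 forms and N7-C5 forms. Notice which end goes where. The carbon with the ester and cyano groups bonds to the carbon with the methyl group, and the terminal nitrogen bonds to the carbon with the formyl group. What becomes of the old bonds? C1-N8 drops to a single bond, and C9-C5 goes from triple to double as drawn. N8-N7 is drawn as a double bond on both sides of the arrow, and the formal charges are gone from the product. The product has a five-membered ring holding two adjacent nitrogens and a carbon-carbon double bond. C1 is its one saturated ring carbon, with four different neighbours: the ester group, the cyano group, N8 and C9. No atom is lost, and no hydrogen moves.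

How much does it cost to reach the saddle point? No structure was relaxed in a solvent: each number there rests on single points at the gas-phase geometries and is set against the gas phase; energies are electronic, at B3LYP-D3(BJ)/def2-SVP, the barrier counted from the complex of the two partners; 0.5 kcal/mol or less counts as about the same. The calculation gives the step a barrier of 26.0 kcal/mol in the gas phase. The conductor-like model lowers the barrier by 0.2 kcal/mol in acetonitrile and lowers it by 0.1 kcal/mol in toluene: both count as about the same as in the gas phase. SMD lowers the barrier by 0.6 kcal/mol in acetonitrile and lowers it by 0.4 kcal/mol in toluene: the second counts as about the same as in the gas phase. Which of the two continuum models is used, the conductor-like one or SMD, moves the barrier by no more than 0.5 kcal/mol for either solvent. By charge is meant the IAO charge. The labelled atoms are C1, the carbon with the ester and cyano groups, N8 and N7 of the diazo unit, and C9 and C5 of the triple bond; at them C1-C9 and N7-C5 form, C1-N8 drops to a single bond, C9-C5 goes from triple to double, and N8-N7 is drawn double on both sides. At the transition state the labelled atoms bear 0.29 e less charge, signs aside, than at the reactant end of the path. In every 100 steps computed alike whose labelled atoms bear over 0.10 e less charge, signs aside, at the transition state, acetonitrile in the conductor-like model lowers the barrier in 31, raises it in 33 and leaves it about the same in 36: this step belongs to the 36 with about the same barrier; in SMD acetonitrile lowers this step's barrier.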